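In `COC(=O)O[CH:3]=[CH2:7].C1CC1[C:10](=[O:6])[O:4][OH:5]>>COC(=O)O[C@@H:3]1[CH2:7][O:5]1.C1CC1[C:10]([OH:6])=[O:4]`, C3 carries one hydrogen and the oxygen of a methyl carbonate group, and its double-bond partner C7 is a methylene end with two hydrogens; the peroxy oxygen O5 carries H5 and is bonded to O4, which is bonded to the carbonyl carbon C10, and C10 also bears a cyclopropyl ring. As drawn, from left to right, this step is an epoxidation of an alkene by a peracid (the Prilezhaev reaction). The alkene `[CH2:7]=[CH:3]OC(=O)OC` is methyl vinyl carbonate, and the peracid `[O:6]=[C:10]([O:4][OH:5])C1CC1` is peroxycyclopropanecarboxylic acid. On the product side stand the epoxide `COC(=O)O[C@@H:3]1[CH2:7][O:5]1` and cyclopropanecarboxylic acid, `[O:4]=[C:10]([OH:6])C1CC1`. The epoxide has a three-membered ring of two carbons and one oxygen, with the methyl carbonate group on one ring carbon. The new bonds C7-O5 and C3-O5 attach O5 to both alkene carbons, and C7-C3 drops to a single bond. O5-O4 breaks, and O5 passes from O4 to those carbons. O5-H5 breaks as well: H5 passes to O6, where the new bond H5-O6 forms. C10-O6 drops to a single bond, and O4-C10 rises to a double bond. In the acid, O6 is the hydroxyl oxygen and O4 the carbonyl oxygen. C3 is drawn as a stereocentre in the epoxide, bearing the carbonate oxygen, hydrogen, C7 and O5. Electronic energies in the gas phase are used throughout; a reaction energy is the difference between the separate, relaxed molecules of the two sides; the geometries come from B3LYP-D3(BJ)/def2-SVP and stay the same at both levels. This step's reaction energy reads -53.5 kcal/mol at M06-2X/def2-TZVP and -50.5 kcal/mol at ωB97M-V/def2-TZVP; that is a shift of +3.0 kcal/mol. In this class, with 503 steps counted, the same change of level shifts the reaction energy by +3.1 kcal/mol in the median, by +2.5 kcal/mol to +3.8 kcal/mol in eight of ten; this step is among those counted and lies inside that span. As to a further step of the class, add 3.1 kcal/mol to its reaction energy at M06-2X/def2-TZVP to estimate the one at ωB97M-V/def2-TZVP; 0.7 kcal/mol is the margin, as far as that span reaches from the median; such a margin covers the move from one level to the other and says nothing of the error left at the second. This step by the rule: -53.5 kcal/mol plus 3.1 kcal/mol comes to -50.4 kcal/mol; the value computed at ωB97M-V/def2-TZVP is -50.5 kcal/mol, a gap of 0.1 kcal/mol, inside the margin.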